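The reacting atoms of the ylide `[CH2-:1]/[N+:4](C)=[CH:6]/c1ccc(F)cc1` are its two carbons and the nitrogen between them. C1 is a methylene end with two hydrogens and the formal negative charge. C6 carries one hydrogen and a para-fluorophenyl ring. N4 holds the formal positive charge, bears a methyl group and is drawn with a double bond to C6. The alkyne `[CH:5]#[C:9]SC` has two different ends: C9 carries a methylthio group, whereas C5 is a terminal carbon with one hydrogen. The step as drawn is `C/[N+:4]([CH2-:1])=[CH:6]\c1ccc(F)cc1.CS[C:9]#[CH:5]>>CS[C:9]1=[CH:5][CH2:1][N:4](C)[C@@H:6]1c1ccc(F)cc1`. The step drawn here, read from left to right, is a 1,3-dipolar cycloaddition of an azomethine ylide to an alkyne.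

Two bonds form. C1-C5 forms between the methylene end and the terminal alkyne carbon, and C6-C9 forms between the carbon with the aryl ring and the carbon with the sulfur. C6-N4 drops to a single bond. C9-C5, a triple bond in the alkyne, is a double bond in the product `CS[C:9]1=[CH:5][CH2:1][N:4](C)[C@@H:6]1c1ccc(F)cc1`. That product holds a five-membered ring with one nitrogen. Its ring atoms run N4, C1, C5, C9, C6; the methyl group stays on N4, the aryl ring on C6 and the methylthio group on C9.

In the calculation, barriers are counted from the complex of the two partners; unless something else is named they are given in electronic energy, in the gas phase, at B3LYP-D3(BJ)/def2-SVP. The bond orders are of Wiberg's kind, in the IAO basis. The atoms to look at are the two pairs that the new bonds join, C6 with C9 and C1 with C5. 1% of the way along the stretch of the path in which the bonds change the electronic energy at B3LYP-D3(BJ)/def2-SVP in the gas phase lies 0.7 kcal/mol above the complex of the two partners; C6-C9 measures 2.83 Å (bond order 0.07), C1-C5 measures 2.67 Å (0.11).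

How high is the barrier on the way to the ring? The climb comes out as a barrier of 1.1 kcal/mol at B3LYP-D3(BJ)/def2-SVP in the gas phase, in electronic energy, above the complex of the two partners. Beside it stands a barrier of 1.5 kcal/mol at ωB97M-V/def2-TZVP//B3LYP-D3(BJ)/def2-SVP in the gas phase, in electronic energy, above the complex of the two partners.

Where does the transition state lie? The transition state is reached at 14% of the stretch of the path in which the bonds change. And how far have the bond changes come there? Judged by how far the bond changes have come at the transition state, 13% on average (under 40% early, over 60% late), the transition state is early; the per cent of the stretch says where it lies on the way, which is another measure. The path runs in one stage.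

Do C1-C5 and C6-C9 change together or one after the other? Along the path C1-C5 changes before C6-C9. Along that stretch, C1-C5 has made half of its change by 37% of the stretch of the path in which the bonds change, and C6-C9 has made half of its change by 56% of that stretch.

The same two pairs, C6 with C9 and C1 with C5, are the ones to look at again. 97% of the way along the stretch of the path in which the bonds change the electronic energy at B3LYP-D3(BJ)/def2-SVP in the gas phase lies 58.5 kcal/mol below the complex of the two partners; C6-C9 measures 1.64 Å (bond order 0.91), C1-C5 measures 1.54 Å (0.99). From the point at 97% of that stretch the energy has 19.7 kcal/mol yet to fall to the minimum at the product end of the path. The calculation gives a reaction energy of -78.2 kcal/mol at B3LYP-D3(BJ)/def2-SVP in the gas phase, in electronic energy, between the minima at the two ends of the path.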